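I start with what is drawn. The reactant is `c1ccc(/[CH:2]=[CH:6]\[CH:7]=[CH:8]/[CH:4]=[CH2:3])cc1`. Six carbons run in a chain: C2, C6, C7, C8, C4, C3. They carry three double bonds in alternation. C2 bears the phenyl ring and one hydrogen. C3 is a plain methylene end. The four inner carbons each carry one hydrogen and nothing else.

The product is `c1ccc([C@@H:2]2[CH2:3][CH:4]=[CH:8][CH:7]=[CH:6]2)cc1`. C2 and C3 are now joined, so a six-membered ring has closed. I go through the bonds. C3-C2 forms. C3-C4 drops to a single bond. C6-C2 drops to a single bond. C8-C7 drops to a single bond. C4-C8 rises to a double bond. C7-C6 rises to a double bond. No bond breaks outright.

What would one expect from this alone? The forecaster reasoned that six electrons move round a cycle in an allowed closure. It reasoned that cyclic delocalization at the saddle should pay back part of the cost of losing the terminal double bonds. The forecaster thought the phenyl group on C2 would push both ways. Lost conjugation should raise the barrier, and delocalization at C2 should soften it. The forecaster judged that these influences would cancel, so it expected a barrier close to that of the unsubstituted chain. For the saddle, the forecaster pictured a forming bond that was still long beside a chain already reorganized, so it guessed a central position. It expected a single passage over one saddle with no hidden intermediate.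

Now I need conventions. On energies: unless something else is named, an energy here is an electronic energy at B3LYP-D3(BJ)/def2-SVP in the gas phase, and a barrier is counted from the minimum at the reactant end of the path. On bonds: bond orders are Wiberg bond orders in the IAO basis and charges are IAO charges.

I walk the path from the reactant end. The thing to watch is the gap between the two chain ends. Where is the top? The calculation gives this answer: the transition state lies at 40% of the stretch of the path in which the bonds change. I look at the new bond there: 40% into the stretch of the path in which the bonds change, the electronic energy at B3LYP-D3(BJ)/def2-SVP in the gas phase stands at 23.6 kcal/mol above the minimum at the reactant end of the path; C3-C2 is 2.32 Å long (bond order 0.40). For the height, the calculation gives a 23.6 kcal/mol barrier in electronic energy above the minimum at the reactant end of the path at B3LYP-D3(BJ)/def2-SVP in the gas phase. Beside it, on the same geometry, stands a 25.5 kcal/mol barrier in electronic energy above the minimum at the reactant end of the path at ωB97M-V/def2-TZVP//B3LYP-D3(BJ)/def2-SVP in the gas phase.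

I commit to that and move on, past the top, toward the ring. I keep my eye on the same pair of atoms. In the calculation, 73% into the stretch of the path in which the bonds change, the electronic energy at B3LYP-D3(BJ)/def2-SVP in the gas phase stands at 11.3 kcal/mol above the minimum at the reactant end of the path; C3-C2 is 1.98 Å long (bond order 0.79).

Now the guesses, one at a time. On the height: the blind forecast of 29.0 kcal/mol for the barrier in electronic energy above the minimum at the reactant end of the path at B3LYP-D3(BJ)/def2-SVP in the gas phase came out 5.4 kcal/mol too high. On where the saddle sits: the blind forecast that the transition state would be central does not hold: judged by how far the bond changes have come, the transition state is early. On the course of the path: the forecast that the path would run in one stage holds: the path has a single stage.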